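Two molecules are drawn: `[CH:5]#[N+:6][S-:8]` and `CC(=O)O[C:4]1=[CH:2]CCCC1`. In the three-atom molecule, C5 carries a single hydrogen and is joined to N6, which bears a formal positive charge. N6 is joined in turn to S8, which bears a formal negative charge. The two ends of this chain are C5 and S8. In the other molecule, the acetoxy group sits on C4 through its ester oxygen, and C4 is double-bonded to C2, which carries a single hydrogen. Each of these two alkene carbons also has a methylene group of the ring as its neighbour. That ring has six members.

What can these two molecules do with each other? C5 and S8 must each find one of the two alkene carbons, and two pairings exist. On the acetoxy-bearing carbon at carbon path, C5-C4 forms and S8-C2 forms: `[CH:5]#[N+:6][S-:8].CC(=O)O[C:4]1=[CH:2]CCCC1>>CC(=O)O[C@:4]12CCCC[C@H:2]1[S:8][N:6]=[CH:5]2`. Its product `CC(=O)O[C@@:4]12[CH:5]=[N:6][S:8][C@@H:2]1CCCC2` has the acetoxy group on the ring carbon joined to C5, and sulfur on the ring carbon that keeps its hydrogen. On the acetoxy-bearing carbon at sulfur path, C5-C2 forms and S8-C4 forms: `[CH:5]#[N+:6][S-:8].CC(=O)O[C:4]1=[CH:2]CCCC1>>CC(=O)O[C@:4]12CCCC[C@H:2]1[CH:5]=[N:6][S:8]2`. Its product `CC(=O)O[C@:4]12CCCC[C@H:2]1[CH:5]=[N:6][S:8]2` has the acetoxy group and sulfur on the same carbon, C4. On both paths C4-C2 drops to a single bond, C5-N6 drops from a triple to a double bond, and the new ring closes through C5, N6 and S8.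

Which pairing should have the lower barrier? The forecaster reasoned that the ester oxygen on C4 would donate electron density into the double bond. It thought that C2 would be the nucleophilic alkene carbon. The forecaster judged that C5 would be the electrophilic end of the three-atom molecule. It argued that a C5-C2 bond would match these two ends, with S8 then closing onto C4. It also reasoned that the acetoxy-bearing C4 would tolerate a long soft bond from S8 better than a bond from C5. The forecaster expected that the acetoxy-bearing carbon at sulfur path would have the lower barrier.

Unless something else is named, an energy here is an electronic energy at ωB97M-V/def2-TZVP on geometries from B3LYP-D3(BJ)/def2-SVP in the gas phase, and a barrier is counted from the separated molecules. On the barriers themselves, the blind forecast that the acetoxy-bearing carbon at sulfur path would have the lower barrier does not hold: the barrier in electronic energy above the separated molecules at ωB97M-V/def2-TZVP//B3LYP-D3(BJ)/def2-SVP in the gas phase on the acetoxy-bearing carbon at sulfur path, 12.1 kcal/mol, and that on the acetoxy-bearing carbon at carbon path, 11.7 kcal/mol, are about the same.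

What do the two saddle points look like? By bond order is meant the Wiberg bond order in the IAO basis, at B3LYP-D3(BJ)/def2-SVP. In the pairing of C5 with C4, the optimised structure has lengths of 2.19 Å for C5-C4 and 2.80 Å for S8-C2 at the transition state of the acetoxy-bearing carbon at carbon path. The other pairing joins C5 to C2 and S8 to C4, and there the calculation finds lengths of 2.13 Å for C5-C2 and 2.91 Å for S8-C4 at the transition state of the acetoxy-bearing carbon at sulfur path.

How far apart do the two barriers lie? The barrier in electronic energy above the separated molecules at ωB97M-V/def2-TZVP//B3LYP-D3(BJ)/def2-SVP in the gas phase of the acetoxy-bearing carbon at carbon path and that of the acetoxy-bearing carbon at sulfur path lie 0.4 kcal/mol apart, which counts as about the same. The acetoxy-bearing carbon at carbon path and the acetoxy-bearing carbon at sulfur path lie too close to name a winner.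

How much of the bonding change has each saddle point reached? The mean share of their change in bond order that the two forming bonds have made at the transition state of the acetoxy-bearing carbon at sulfur path, 28%, and that at the transition state of the acetoxy-bearing carbon at carbon path, 30%, are about the same. On the position along the path, the transition state is early in both paths.

How evenly do the two forming bonds share that change within each structure? The synchronicity at the transition state of the acetoxy-bearing carbon at sulfur path, 0.76, is smaller than that at the transition state of the acetoxy-bearing carbon at carbon path, 0.93.

And the two products, with their different placing of sulfur and the acetoxy group? The reaction energy in electronic energy between the separate, relaxed molecules of the two sides at ωB97M-V/def2-TZVP//B3LYP-D3(BJ)/def2-SVP in the gas phase on the acetoxy-bearing carbon at sulfur path, -52.3 kcal/mol, and that on the acetoxy-bearing carbon at carbon path, -52.2 kcal/mol, are about the same.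

The two paths have a second pair of barriers, from the method that gave their geometries. The barrier in electronic energy above the separated molecules at B3LYP-D3(BJ)/def2-SVP in the gas phase on the acetoxy-bearing carbon at sulfur path, 6.0 kcal/mol, and that on the acetoxy-bearing carbon at carbon path, 6.3 kcal/mol, are about the same.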